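`C1N(CCN(C)C1)[CH2:9][C@@H:2]1[CH2:7][N:3]([CH2:5][CH2:1][CH2:6]1)[c:4]1c2nc([nH]c2cc[n:8]1)-c1cc(cc(c1)F)F`

The part that moves is the saturated six-membered ring C2-C7-N3-C5-C1-C6, and your one-line question was what this ring pays to change its shape. Here is the molecule: `C1N(CCN(C)C1)[CH2:9][C@@H:2]1[CH2:7][N:3]([CH2:5][CH2:1][CH2:6]1)[c:4]1c2nc([nH]c2cc[n:8]1)-c1cc(cc(c1)F)F`

No bond forms or breaks: this is a piperidine ring passing out of its chair. Read outward from that ring: N3 is bonded through C4 to a pyridine ring fused to an imidazole ring, the imidazole ring carries a difluorophenyl group, and C2 carries C9, a methylene group that leads to a methylpiperazine ring. The source of the energies and structures is OrbMol v2 (a neural network potential).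

Before any energy existed, the forecaster worked from the drawing alone. The forecaster began from a somewhat strained chair, reasoning that the piperazinylmethyl arm on C2 sat axial and rubbed against the axial hydrogen on C1 and against N3, and that leaving the chair would release part of that crowding and bring the twist-boat less far above the start than for a ring with an equatorial arm. The forecaster then judged N3 to be almost flat, its lone pair shared with the electron-poor fused pyridine ring, which softened the torsions about N3 and trimmed the cost of the passage a little. Against that, the forecaster weighed the need of the aryl group to stay conjugated and the pressure of the fused imidazole side on the hydrogens of C5 and C7, a contact that the ring motion altered at some small cost. The barrier itself the forecaster traced to torsional eclipsing along C2-C6-C1-C5, with the arm swinging through the crowded region, and placed it a little below the usual value for such a ring. The distant difluorophenyl group and the piperazine were cast as spectators, apart from small dispersion contacts.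

Here is what the calculation found. The two minima are a chair and a twist-boat. In the chair, C9 on C2 is axial. Whether this chair is the lower of the two was not computed. Barriers start from the starting form, as gas-phase electronic energy, save where noted. The passage from the start to the top carries a barrier of 7.2 kcal/mol in electronic energy. The barrier is that of one initial conformer. The guess for the barrier in electronic energy, 9.5 kcal/mol, turned out 2.3 kcal/mol too high. With thermal terms included, the same passage carries a free energy barrier of 7.3 kcal/mol at 298 K (low modes treated after Grimme). The end lies 5.4 kcal/mol above the start in electronic energy. For end minus start in electronic energy the guess stood at 4.2 kcal/mol, 1.2 kcal/mol too low. In free energy at 298 K, the end minus the start is 4.9 kcal/mol. The potential was fitted to ωB97M-V in def2-TZVPD.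

Now turn from energies to the atoms, starting with the ring atom that carries the aromatic system. The angle sum at N3 moves from about 350° through 360° at the top to about 355°. The group joined through N3-C4 turns as well, and the tilt about N3-C4, counted from flat, is about 5° at the top. The other chair lies beyond this step and was left out.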